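Let us put the step on the board: `C/[N:4]=[N+:2](\C)[N-:6]C(=O)CC#N.FC(F)(F)[C:5]#[CH:7]>>C[N:4]1[N:2](C)[N:6](C(=O)CC#N)[C:5](C(F)(F)F)=[CH:7]1`. On the left, N4 carries a methyl group and a double bond to N2. N2 carries a second methyl group and the formal positive charge. N6, next to it, carries the formal negative charge and an acyl group: a carbonyl joined to a methylene that bears the cyano group. The partner is a terminal alkyne, in which C5 bears the trifluoromethyl group and C7 bears the hydrogen. The two ends of the three-nitrogen chain carry different groups, and the two alkyne carbons do as well.

On the right, the atoms N4, N2, N6, C5 and C7 make up a five-membered ring. N4-C7 is a new bond, and N6-C5 is a new bond. N4-N2 drops to a single bond, and C7-C5, a triple bond on the left, is a double bond in the ring as drawn.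

The step drawn here, read from left to right, is a 1,3-dipolar cycloaddition of an azimine to an alkyne.

This leaves us with open questions. Where along the path does the transition state lie, and how high is it? Do N4-C7 and N6-C5 change together, or one after the other?

We need two conventions to follow the path. Unless something else is named, an energy here is an electronic energy at B3LYP-D3(BJ)/def2-SVP in the gas phase, and a barrier is counted from the complex of the two partners. The bond orders are of Wiberg's kind, in the IAO basis.

We begin with the gaps between the atoms that are to be joined, N4 to C7 and N6 to C5, and with the energy of the structure that has them.

2% into the stretch of the path in which the bonds change, the electronic energy at B3LYP-D3(BJ)/def2-SVP in the gas phase stands at 6.4 kcal/mol above the complex of the two partners; N4-C7 is 2.52 Å long (bond order 0.08), N6-C5 is 2.63 Å long (0.06).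

Our attention now moves to the top of the profile. Which structure along the stretch carries it?

The transition state comes at 41% of the stretch of the path in which the bonds change. Judged by how far the bond changes have come, the transition state is early.

How high does this saddle point stand? The calculation finds a barrier in electronic energy above the complex of the two partners at B3LYP-D3(BJ)/def2-SVP in the gas phase that comes to 11.9 kcal/mol. Beside it stands a barrier in electronic energy above the complex of the two partners at ωB97M-V/def2-TZVP//B3LYP-D3(BJ)/def2-SVP in the gas phase that comes to 15.1 kcal/mol.

How do the two new bonds compare at the saddle point? At the transition state, N4-C7 and N6-C5 are about equally far along.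

Past the saddle point, we look again at the same two distances, and at the bond orders beside them.

49% into the stretch of the path in which the bonds change, the electronic energy at B3LYP-D3(BJ)/def2-SVP in the gas phase stands at 11.1 kcal/mol above the complex of the two partners; N4-C7 is 2.00 Å long (bond order 0.48), N6-C5 is 2.13 Å long (0.36).

At 49% of that stretch the path is not yet at its end: the energy there lies 66.3 kcal/mol above the minimum at the product end of the path. The step comes with a reaction energy of -55.2 kcal/mol in electronic energy between the minima at the two ends of the path at B3LYP-D3(BJ)/def2-SVP in the gas phase.

What do the two new bonds do over the whole stretch, and does the path pause anywhere on the way? The path runs in one stage. N4-C7 reaches half of its change at 56% of the stretch of the path in which the bonds change, and N6-C5 reaches half of its change at 60% of that stretch.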